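To make and break in `Fc1cc(F)cc(-c2cc[n:5]cc2)c1.C[C:9](=[O:2])[O:6][OH:3]>>Fc1cc(F)cc(-c2cc[n+:5]([O-:3])cc2)c1.C[C:9]([OH:2])=[O:6]`: N5-O3 and H3-O2 are the new bonds, O3-H3 and O3-O6 are the ones to lose.

The step drawn here, read from left to right, is an oxidation of a pyridine at nitrogen to its N-oxide by a peracid.

Left side, for my notes. The substrate `Fc1cc(F)cc(-c2cc[n:5]cc2)c1` is a six-membered pyridine ring with N5 as its one ring nitrogen, bonded to its two ring carbon neighbours and to nothing else. On the carbon para to N5 sits a phenyl ring, joined through a single carbon-carbon bond, and that phenyl ring carries two fluorines, both meta to the link. The oxidant `C[C:9](=[O:2])[O:6][OH:3]` is peracetic acid: C9 bears a methyl group, O2 is double-bonded to C9, O6 is singly bonded to C9, and O6 is joined to O3, which carries H3.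

Right side. In `[O-:3][n+:5]1ccc(-c2cc(F)cc(F)c2)cc1`, O3 is the one substituent on N5, and it has no other partner. N5 is drawn with a formal plus charge and O3 with a formal minus charge, so this molecule is neutral overall. The second product `C[C:9](=[O:6])[OH:2]` is acetic acid: C9 with its methyl group, O6 as the doubly bonded oxygen, and O2 carrying the former H3 as the hydroxyl group.

Atom by atom, O3 passes from O6 to N5, and H3 passes from O3 to O2. In the drawing, C9-O2 drops to a single bond and O6-C9 rises to a double bond.

Each reaction energy is taken between the separate, relaxed molecules of the two sides; electronic energies in the gas phase are used throughout; the geometries come from B3LYP-D3(BJ)/def2-SVP and stay the same at both levels.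

This step's reaction energy reads -26.3 kcal/mol at B3LYP-D3(BJ)/def2-SVP and -21.3 kcal/mol at ωB97M-V/def2-TZVP; the shift is +5.0 kcal/mol.

In this class, with 58 steps counted, the median shift is +4.1 kcal/mol and eight of ten fall between +3.8 kcal/mol and +5.0 kcal/mol; among those counted, this step lies at the upper end of that span.

With a further step of this class in hand, add 4.1 kcal/mol to its reaction energy at B3LYP-D3(BJ)/def2-SVP to estimate the one at ωB97M-V/def2-TZVP, give or take 0.9 kcal/mol, as far as that span reaches from the median; that margin is on the change of level alone.

This step by the rule: -26.3 kcal/mol plus 4.1 kcal/mol comes to -22.2 kcal/mol; the calculation at ωB97M-V/def2-TZVP has -21.3 kcal/mol, a gap of 0.9 kcal/mol, inside the margin.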